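What does it cost to close a five-membered ring across a carbonyl group? The case under discussion is `CC[C:6]#[N+:1][S-:8].COC(=O)[C:5](C1CC1)=[O:3]>>CC[C:6]1=[N:1][S:8][O:3][C@:5]1(C(=O)OC)C1CC1`. Partner A is `CC[C:6]#[N+:1][S-:8]`, which bears N1, C6 and S8, and partner B is `COC(=O)[C:5](=[O:3])C1CC1`, which bears O3 and C5. The step drawn here, read from left to right, is a 1,3-dipolar cycloaddition of a nitrile sulfide to a carbonyl group. This way round is one of two ways in which these two partners could add; calculation alone does not settle which way such partners take in an experiment.

The drawing can be read atom by atom. In partner A the chain runs from the ethyl group through C6 and N1 to S8, and C6 and S8 are the two ends that take up new bonds. In partner B, C5 and O3 make up the carbonyl group that reacts, and C5 also bears the cyclopropyl ring and the methyl ester group. Two bonds form, C6-C5 and S8-O3. The ring of the product runs through C6, N1, S8, O3 and C5. C6-N1 drops to a double bond and C5-O3 drops to a single bond. In the product C5 holds O3, C6, the cyclopropyl ring and the ester group. Three questions stand open beside the cost. How far have the new bonds come at the transition state? Which partner gives electrons to the other? And how is the work of bending shared between the partners?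

The saddle point has the s-trans shape: the non-reacting carbonyl group on C5 has its oxygen on the side of its bond to C5 away from the double bond C5-O3. In the optimised structure the calculation finds C6-C5 at 1.97 Å and S8-O3 at 2.34 Å at the transition state. The yardstick for those distances is the finished ring: the path closes with C6-C5 measuring 1.55 Å at the product end of the path and S8-O3 measuring 1.73 Å.

How far each bond has come needs a measure of its own. The bond orders are of Wiberg's kind, in the IAO basis and the charges are IAO charges, at B3LYP-D3(BJ)/def2-SVP. On this measure, the bond order of S8-O3 at the transition state, 0.32, is smaller than that of C6-C5, 0.44. C6-C5 has made 48% of its change in bond order at the transition state, and S8-O3 has made 38% of its change in bond order. At the transition state, the multiple bonds of the starting molecules carry a bond order of 2.02 for C6-N1 and a bond order of 1.44 for C5-O3. The two forming bonds have made 43% of their change in bond order on average, and this is a central transition state. Along the path the bonds change in one stage.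

Now the flow of electrons. The frontier orbitals offer two pairings of the partners, and the gap from the HOMO of partner B to the LUMO of partner A at B3LYP-D3(BJ)/def2-SVP, 6.8 eV, is larger than the gap from the HOMO of partner A to the LUMO of partner B at B3LYP-D3(BJ)/def2-SVP, 3.6 eV. The sulfur end of partner A appears as S8 with a charge of -0.14 e at the reactant end of the path and S8 with a charge of 0.27 e at the transition state. The oxygen of the carbonyl group in partner B appears as O3 with a charge of -0.38 e at the reactant end of the path and O3 with a charge of -0.46 e at the transition state.

The opening question can now be taken up. The level is ωB97M-V/def2-TZVP//B3LYP-D3(BJ)/def2-SVP in the gas phase, the energies are given in electronic energy and a barrier is counted from the separated molecules, unless something else is named. For this ring closure the calculation gives a 14.2 kcal/mol barrier in electronic energy above the separated molecules at ωB97M-V/def2-TZVP//B3LYP-D3(BJ)/def2-SVP in the gas phase.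

What does bending each partner into its shape at the saddle point cost? Here, the electronic distortion energy of partner B at B3LYP-D3(BJ)/def2-SVP in the gas phase, 12.7 kcal/mol, is smaller than that of partner A, 24.1 kcal/mol. Set against that work is an electronic interaction energy of -26.9 kcal/mol between the two distorted partners at the transition state at B3LYP-D3(BJ)/def2-SVP in the gas phase. The 24.1 kcal/mol of electronic energy to distort partner A, the 12.7 kcal/mol of electronic energy to distort partner B and the electronic interaction energy of -26.9 kcal/mol between them add up to the barrier of 9.9 kcal/mol in electronic energy above the separated molecules at B3LYP-D3(BJ)/def2-SVP in the gas phase.

Where does the step end? The ring closure comes to rest at a reaction energy of -24.0 kcal/mol in electronic energy between the separate, relaxed molecules of the two sides at ωB97M-V/def2-TZVP//B3LYP-D3(BJ)/def2-SVP in the gas phase.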